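Take a look at the step as drawn: `COC(=O)[N:7]=[N+:9]=[N-:3].C[C:2]#[C:4]CO>>COC(=O)[n:7]1[n:9][n:3][c:4](CO)[c:2]1C`. What sits on the reacting atoms? On the azide, N7 carries the ester group, N9 is the central nitrogen, and N3 is the terminal nitrogen, with nothing attached beyond the chain. On the alkyne, C2 carries a methyl group and C4 carries a hydroxymethyl group.

Which bonds must form? You can read off two: N7-C2 and N3-C4. So the nitrogen with the ester group ends up joined to the carbon with the methyl group, and the terminal nitrogen to the carbon with the hydroxymethyl group. In the product you count a five-membered ring, and all three groups stay on it. The step drawn here, read from left to right, is a 1,3-dipolar cycloaddition of an azide to an alkyne.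

Where do the structures behind the energies come from? The saddle point and the minima on both sides were optimised at B3LYP-D3(BJ)/def2-SVP, in the gas phase. The other two levels you meet here are single points on those geometries. That leaves you with open questions. How high is the barrier at each level? What reaction energy does each level give? And how large is each shift against the geometry's own level?

For what comes next, here the level is B3LYP-D3(BJ)/def2-SVP in the gas phase, energies are told in electronic energy and a barrier is measured from the separated molecules, save where something else is named. What is the barrier at the geometry's own level? The calculation gives a 12.4 kcal/mol barrier at B3LYP-D3(BJ)/def2-SVP in the gas phase, in electronic energy, above the separated molecules. Now take the level that differs from it in the basis set alone. That single point yields an 11.0 kcal/mol barrier at B3LYP-D3(BJ)/6-31G(d)//B3LYP-D3(BJ)/def2-SVP in the gas phase, in electronic energy, above the separated molecules. And the third level, with another functional and another basis set? There you find a 19.6 kcal/mol barrier at ωB97X-D/6-311+G(d,p)//B3LYP-D3(BJ)/def2-SVP in the gas phase, in electronic energy, above the separated molecules.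

Now the far end of the path. What energy separates the two sides? The geometry's own level has a reaction energy of -68.9 kcal/mol at B3LYP-D3(BJ)/def2-SVP in the gas phase, in electronic energy, between the separate, relaxed molecules of the two sides. The single point with the other basis set yields a reaction energy of -70.2 kcal/mol at B3LYP-D3(BJ)/6-31G(d)//B3LYP-D3(BJ)/def2-SVP in the gas phase, in electronic energy, between the separate, relaxed molecules of the two sides. The third level arrives at a reaction energy of -68.0 kcal/mol at ωB97X-D/6-311+G(d,p)//B3LYP-D3(BJ)/def2-SVP in the gas phase, in electronic energy, between the separate, relaxed molecules of the two sides.

Back to the barrier, then, with each level set against the geometry's own, in the same order. Which way does each shift go, and how large is it? Going from B3LYP-D3(BJ)/def2-SVP to B3LYP-D3(BJ)/6-31G(d)//B3LYP-D3(BJ)/def2-SVP, in electronic energy in the gas phase, lowers the barrier, counted from the separated molecules, by 1.4 kcal/mol. For the third level, going from B3LYP-D3(BJ)/def2-SVP to ωB97X-D/6-311+G(d,p)//B3LYP-D3(BJ)/def2-SVP, in electronic energy in the gas phase, raises the barrier, counted from the separated molecules, by 7.2 kcal/mol.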